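Notes to self on what "the barrier" means for this cycloaddition. Start from the drawings. The furan `CO[c:7]1[cH:2][cH:4]o[cH:6]1` carries a methoxy group on C7; C6 and C4 are the two ring carbons next to the ring oxygen, and C2 sits between C4 and C7. The aldehyde `COC(=O)[CH:9]=[O:8]` has its ester group directly on C9, and C9 is doubly bonded to O8. The whole step with labels is `CO[c:7]1[cH:2][cH:4]o[cH:6]1.COC(=O)[CH:9]=[O:8]>>COC(=O)[C@@H:9]1[C@@H:4]2O[C@@H:6]([C:7](OC)=[CH:2]2)[O:8]1`.

Reading the product `COC(=O)[C@H:9]1[O:8][C@H:6]2O[C@@H:4]1[CH:2]=[C:7]2OC`: C4-C9 forms and C6-O8 forms, which gives a bicycle bridged by the old furan oxygen. C9-O8 drops to a single bond. C4-C2 drops to a single bond, and so does C7-C6. C2-C7 rises to a double bond and keeps the methoxy group on C7. At the transition state the reacting atoms form a ring of six, and the approach is exo, with the aldehyde partner s-trans.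

There is one saddle point here, but how high is it, and counted from where? And what does the number do when the same geometries are handed to other levels?

Convention, once: what follows is electronic energy at ωB97M-V/def2-TZVP on geometries from B3LYP-D3(BJ)/def2-SVP in the gas phase wherever nothing else is named, with each barrier counted from the separated molecules. With that fixed, the calculation gives a barrier of 17.1 kcal/mol in electronic energy above the separated molecules at ωB97M-V/def2-TZVP//B3LYP-D3(BJ)/def2-SVP in the gas phase.

Now the starting point of the count. From where else can two partners be counted? For the same saddle point I get a barrier of 22.9 kcal/mol in electronic energy above the complex of the two partners at ωB97M-V/def2-TZVP//B3LYP-D3(BJ)/def2-SVP in the gas phase. How far apart do the two zeros lie at the level of the geometries? There, counted from the complex of the two partners the barrier in electronic energy at B3LYP-D3(BJ)/def2-SVP in the gas phase is 8.1 kcal/mol higher than counted from the separated molecules. One caution: in a basis of this size each partner borrows the other's basis functions once the two are close, which lowers the complex and the transition state by a few kcal/mol against the separated molecules (basis-set superposition).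

Level of theory, geometries untouched. Side by side, the barrier in electronic energy above the separated molecules in the gas phase, always with the saddle point and the minima on both sides as optimised at B3LYP-D3(BJ)/def2-SVP, comes to 15.7 kcal/mol at B3LYP-D3(BJ)/def2-SVP, 18.6 kcal/mol at B3LYP-D3(BJ)/def2-TZVP, 14.8 kcal/mol at M06-2X/6-31G(d), 11.4 kcal/mol at PBE0-D3(BJ)/def2-SVP and 17.1 kcal/mol at ωB97M-V/def2-TZVP. Now each shift against the geometry's own level, one at a time. With the triple-zeta basis, set against B3LYP-D3(BJ)/def2-SVP, B3LYP-D3(BJ)/def2-TZVP//B3LYP-D3(BJ)/def2-SVP raises the barrier, counted from the separated molecules, by 2.9 kcal/mol, both in electronic energy in the gas phase. For the next functional, set against B3LYP-D3(BJ)/def2-SVP, M06-2X/6-31G(d)//B3LYP-D3(BJ)/def2-SVP moves the barrier, counted from the separated molecules, by 0.9 kcal/mol, which counts as about the same, both in electronic energy in the gas phase. And for the remaining one, set against B3LYP-D3(BJ)/def2-SVP, PBE0-D3(BJ)/def2-SVP//B3LYP-D3(BJ)/def2-SVP lowers the barrier, counted from the separated molecules, by 4.3 kcal/mol, both in electronic energy in the gas phase.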